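Let us start with what is drawn on the board, `CC(=O)O[C@@:6](C)([CH2:4][CH:7]=[CH2:8])[CH:3]=[CH2:1]`. C6 is a quaternary carbon: it carries an acetoxy group through oxygen, a methyl group, a vinyl arm through C3 that ends at C1, and an allyl arm through C4 that runs on to C7 and ends at C8. The two terminal methylene carbons, C1 and C8, bear only hydrogens. We therefore have two alkene units joined through C6 and C4, with the ester oxygen sitting directly on one of the reacting atoms.

To reach `CC(=O)O/[C:6](C)=[CH:3]\[CH2:1][CH2:8][CH:7]=[CH2:4]`, the C8-C1 bond forms and the C4-C6 bond breaks. C6-C3 rises to a double bond and so does C7-C4. C3-C1 drops to a single bond, as does C8-C7. The acetoxy and methyl groups stay on C6, which ends up as an alkene carbon. At the saddle point the reacting atoms form a ring of six atoms, in a boat shape, and that geometry is the one found at B3LYP-D3(BJ)/def2-SVP.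

What do we want to know? How high is the barrier for this rearrangement, and how far does the number differ when other levels are applied as single points to the same set of optimised structures?

Before we write any number down we fix our convention: energies are given in electronic energy at B3LYP-D3(BJ)/def2-SVP in the gas phase, unless something else is named, and a barrier is counted from the reactant at its lowest located minimum.

For the climb to the boat saddle point, the barrier in electronic energy above the reactant at its lowest located minimum in the gas phase, always with the saddle point and the minima on both sides as optimised at B3LYP-D3(BJ)/def2-SVP, comes to 40.5 kcal/mol at B3LYP-D3(BJ)/def2-SVP, 40.3 kcal/mol at B3LYP-D3(BJ)/6-31G(d), 47.0 kcal/mol at M06-2X/6-31G(d), 43.4 kcal/mol at PBE0-D3(BJ)/def2-SVP, 42.2 kcal/mol at PBE0-D3(BJ)/def2-TZVP and 48.2 kcal/mol at ωB97X-D/6-311+G(d,p).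

Now the energy of the step itself. The geometry's own level yields a -3.7 kcal/mol reaction energy in electronic energy between the separate, relaxed molecules of the two sides at B3LYP-D3(BJ)/def2-SVP in the gas phase. With the other basis set we get a -4.1 kcal/mol reaction energy in electronic energy between the separate, relaxed molecules of the two sides at B3LYP-D3(BJ)/6-31G(d)//B3LYP-D3(BJ)/def2-SVP in the gas phase. Next on the board goes a -2.7 kcal/mol reaction energy in electronic energy between the separate, relaxed molecules of the two sides at M06-2X/6-31G(d)//B3LYP-D3(BJ)/def2-SVP in the gas phase. Then come a -4.1 kcal/mol reaction energy in electronic energy between the separate, relaxed molecules of the two sides at PBE0-D3(BJ)/def2-SVP//B3LYP-D3(BJ)/def2-SVP in the gas phase and a -4.1 kcal/mol reaction energy in electronic energy between the separate, relaxed molecules of the two sides at PBE0-D3(BJ)/def2-TZVP//B3LYP-D3(BJ)/def2-SVP in the gas phase. The remaining entry is a -3.0 kcal/mol reaction energy in electronic energy between the separate, relaxed molecules of the two sides at ωB97X-D/6-311+G(d,p)//B3LYP-D3(BJ)/def2-SVP in the gas phase.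

We turn to the shifts of the barrier, in the same order of levels. In electronic energy in the gas phase, the change from B3LYP-D3(BJ)/def2-SVP to B3LYP-D3(BJ)/6-31G(d)//B3LYP-D3(BJ)/def2-SVP moves the barrier, counted from the reactant at its lowest located minimum, by 0.2 kcal/mol, which counts as about the same. In electronic energy in the gas phase, the change from B3LYP-D3(BJ)/def2-SVP to M06-2X/6-31G(d)//B3LYP-D3(BJ)/def2-SVP raises the barrier, counted from the reactant at its lowest located minimum, by 6.5 kcal/mol. In electronic energy in the gas phase, the change from B3LYP-D3(BJ)/def2-SVP to PBE0-D3(BJ)/def2-SVP//B3LYP-D3(BJ)/def2-SVP raises the barrier, counted from the reactant at its lowest located minimum, by 2.9 kcal/mol. In electronic energy in the gas phase, the change from B3LYP-D3(BJ)/def2-SVP to PBE0-D3(BJ)/def2-TZVP//B3LYP-D3(BJ)/def2-SVP raises the barrier, counted from the reactant at its lowest located minimum, by 1.7 kcal/mol. In electronic energy in the gas phase, the change from B3LYP-D3(BJ)/def2-SVP to ωB97X-D/6-311+G(d,p)//B3LYP-D3(BJ)/def2-SVP raises the barrier, counted from the reactant at its lowest located minimum, by 7.7 kcal/mol.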